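How high is the barrier of this step, and how much does that number depend on the level of theory?

Start with the bonds in `CC/[CH:6]=[CH:8]/[CH:3]=[CH2:4].COC(=O)C[CH:9]=[O:7]>>CC[C@H:6]1[CH:8]=[CH:3][CH2:4][O:7][C@@H:9]1CC(=O)OC`: the two new ones are C6-C9 and C4-O7. What has to give way is double-bond character: C9-O7 drops to a single bond, C6-C8 drops to a single bond and C3-C4 drops to a single bond, while C8-C3 rises to a double bond. The step drawn here, read from left to right, is a hetero-Diels-Alder reaction of a diene with a heterodienophile. At the saddle point the reacting atoms form a ring of six atoms, and the shape is exo. That saddle point and the minima on both sides were optimised at B3LYP-D3(BJ)/def2-SVP in the gas phase, and every other level here is a single point on those structures. How high does the barrier stand at the geometry's own level? What does each of the other levels give for this one saddle point? And how far apart do the two ends of the step lie?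

Before any number, one convention: energies are given in electronic energy at B3LYP-D3(BJ)/def2-SVP in the gas phase and a barrier is counted from the separated molecules, unless something else is named. For the step itself the calculation gives a barrier of 18.0 kcal/mol at B3LYP-D3(BJ)/def2-SVP in the gas phase, in electronic energy, above the separated molecules. Take the other levels by their names, one functional after another. The first single point yields a barrier of 27.1 kcal/mol at B3LYP/6-31G(d)//B3LYP-D3(BJ)/def2-SVP in the gas phase, in electronic energy, above the separated molecules. On that same basis set, a second name gives a barrier of 20.7 kcal/mol at M06-2X/6-31G(d)//B3LYP-D3(BJ)/def2-SVP in the gas phase, in electronic energy, above the separated molecules. A third name, back on the basis set of the geometry, comes out with a barrier of 16.5 kcal/mol at PBE0-D3(BJ)/def2-SVP//B3LYP-D3(BJ)/def2-SVP in the gas phase, in electronic energy, above the separated molecules. That name on its other basis set has a barrier of 20.6 kcal/mol at PBE0-D3(BJ)/def2-TZVP//B3LYP-D3(BJ)/def2-SVP in the gas phase, in electronic energy, above the separated molecules. The series closes with a barrier of 21.8 kcal/mol at ωB97X-D/def2-SVP//B3LYP-D3(BJ)/def2-SVP in the gas phase, in electronic energy, above the separated molecules.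

Now the two ends of the step, the separated reactants and the product. The geometry's own level gives a -27.2 kcal/mol reaction energy at B3LYP-D3(BJ)/def2-SVP in the gas phase, in electronic energy, between the separate, relaxed molecules of the two sides. In the same order as before, the single points open with a -17.2 kcal/mol reaction energy at B3LYP/6-31G(d)//B3LYP-D3(BJ)/def2-SVP in the gas phase, in electronic energy, between the separate, relaxed molecules of the two sides. Next comes a -33.8 kcal/mol reaction energy at M06-2X/6-31G(d)//B3LYP-D3(BJ)/def2-SVP in the gas phase, in electronic energy, between the separate, relaxed molecules of the two sides. The third name appears with a -35.1 kcal/mol reaction energy at PBE0-D3(BJ)/def2-SVP//B3LYP-D3(BJ)/def2-SVP in the gas phase, in electronic energy, between the separate, relaxed molecules of the two sides, and on its other basis set with a -28.2 kcal/mol reaction energy at PBE0-D3(BJ)/def2-TZVP//B3LYP-D3(BJ)/def2-SVP in the gas phase, in electronic energy, between the separate, relaxed molecules of the two sides. The series closes with a -32.9 kcal/mol reaction energy at ωB97X-D/def2-SVP//B3LYP-D3(BJ)/def2-SVP in the gas phase, in electronic energy, between the separate, relaxed molecules of the two sides.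

Back to the barrier, and now each single point is set against the geometry's own level, again in the same order. Opening the series, with B3LYP-D3(BJ)/def2-SVP as the reference, B3LYP/6-31G(d)//B3LYP-D3(BJ)/def2-SVP gives a barrier, counted from the separated molecules, that is 9.1 kcal/mol higher, in electronic energy in the gas phase. For the second name, with B3LYP-D3(BJ)/def2-SVP as the reference, M06-2X/6-31G(d)//B3LYP-D3(BJ)/def2-SVP gives a barrier, counted from the separated molecules, that is 2.7 kcal/mol higher, in electronic energy in the gas phase. For the third name, with B3LYP-D3(BJ)/def2-SVP as the reference, PBE0-D3(BJ)/def2-SVP//B3LYP-D3(BJ)/def2-SVP gives a barrier, counted from the separated molecules, that is 1.5 kcal/mol lower, in electronic energy in the gas phase. On its other basis set, with B3LYP-D3(BJ)/def2-SVP as the reference, PBE0-D3(BJ)/def2-TZVP//B3LYP-D3(BJ)/def2-SVP gives a barrier, counted from the separated molecules, that is 2.6 kcal/mol higher, in electronic energy in the gas phase. Closing the series, with B3LYP-D3(BJ)/def2-SVP as the reference, ωB97X-D/def2-SVP//B3LYP-D3(BJ)/def2-SVP gives a barrier, counted from the separated molecules, that is 3.8 kcal/mol higher, in electronic energy in the gas phase.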